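`C[S@@:9](=[O:6])[CH2:5]/[CH:2]=[CH:8]/c1ccc([N+](=O)[O-])cc1`

A: Take the groups on the reacting atoms. S9 carries a methyl group and the oxygen O6, and it is joined to the methylene carbon C5. C5 is joined to C2, and C2 is double-bonded to C8, which carries the nitrophenyl ring. The step as drawn is `C[S@@:9](=[O:6])[CH2:5]/[CH:2]=[CH:8]/c1ccc([N+](=O)[O-])cc1>>C[S:9][O:6][C@H:8](c1ccc([N+](=O)[O-])cc1)[CH:2]=[CH2:5]`.

B: What has to change between the two ends?

A: C8-O6 forms and C5-S9 breaks. C2-C5 rises to a double bond, C8-C2 drops to a single bond, and S9-O6 drops to a single bond. The stereocentre sits at S9 in the reactant and at C8 in the product. In the product, O6 stands between S9 and C8, S9 keeps its methyl group, and C5 is a terminal methylene. At the transition state the reacting atoms form a ring of five atoms.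

A: As drawn, from left to right, this step is a [2,3]-sigmatropic rearrangement of an allylic sulfoxide or selenoxide (the Mislow-Evans type).

B: So what is open? How high is the barrier? Does that number move when the kind of energy changes? And from which point on the path does the count start?

A: Energies are given in electronic energy at ωB97M-V/def2-TZVP//B3LYP-D3(BJ)/def2-SVP in the gas phase and a barrier is counted from the reactant at its lowest located minimum, unless something else is named. The step has a 26.5 kcal/mol barrier above the reactant at its lowest located minimum, in electronic energy at ωB97M-V/def2-TZVP//B3LYP-D3(BJ)/def2-SVP in the gas phase.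

B: And with zero-point energy included?

A: Then the step has a 25.4 kcal/mol barrier above the reactant at its lowest located minimum, in electronic energy with zero-point energy at ωB97M-V/def2-TZVP//B3LYP-D3(BJ)/def2-SVP in the gas phase.

B: Enthalpy?

A: For enthalpy the calculation shows a 25.2 kcal/mol barrier above the reactant at its lowest located minimum, in enthalpy at ωB97M-V/def2-TZVP//B3LYP-D3(BJ)/def2-SVP in the gas phase.

B: Next, free energy with plain harmonic vibrations?

A: There the step has a 25.6 kcal/mol barrier above the reactant at its lowest located minimum, in free energy (harmonic, 1 atm) at ωB97M-V/def2-TZVP//B3LYP-D3(BJ)/def2-SVP in the gas phase.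

B: What about the soft vibrations?

A: Grimme's treatment places each vibration's entropy between that of a harmonic oscillator and that of a free rotor, closer to the rotor the softer the vibration, while zero-point energy and enthalpy stay harmonic. With it the step has a 25.5 kcal/mol barrier above the reactant at its lowest located minimum, in free energy (low modes after Grimme, 1 atm) at ωB97M-V/def2-TZVP//B3LYP-D3(BJ)/def2-SVP in the gas phase.

B: Now the standard state.

A: On the molar standard state the harmonic treatment gives a 25.6 kcal/mol barrier above the reactant at its lowest located minimum, in free energy (harmonic, 1 M) at ωB97M-V/def2-TZVP//B3LYP-D3(BJ)/def2-SVP in the gas phase. The Grimme treatment on that state gives a 25.5 kcal/mol barrier above the reactant at its lowest located minimum, in free energy (low modes after Grimme, 1 M) at ωB97M-V/def2-TZVP//B3LYP-D3(BJ)/def2-SVP in the gas phase.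

B: One molecule rearranges here, so there are no two partners to separate. Where else can the count start?

A: The path has a minimum of its own at the reactant end. Counted from there, the step has a 25.8 kcal/mol barrier above the minimum at the reactant end of the path, in electronic energy at ωB97M-V/def2-TZVP//B3LYP-D3(BJ)/def2-SVP in the gas phase.

B: And where does the step lead?

A: The step has a reaction energy that comes to 2.6 kcal/mol between the minima at the two ends of the path, in electronic energy at ωB97M-V/def2-TZVP//B3LYP-D3(BJ)/def2-SVP in the gas phase. It also has a reaction energy that comes to -6.0 kcal/mol between the minima at the two ends of the path, in electronic energy at B3LYP-D3(BJ)/def2-SVP in the gas phase.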